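Which bonds does the step `C[N+:7]([CH-:3][C:4](C1CC1)=[CH2:1])=[CH2:8]>>C[N:7]1[CH:3]=[C:4](C2CC2)[CH2:1][CH2:8]1` make and break, and what stands on each side of it? C8-C1 has to be made, and the list of bonds to break is empty. The step drawn here, read from left to right, is a 1,5-electrocyclisation of a C-vinyl azomethine ylide. On the left stands an open-chain molecule, `[CH2:1]=[C:4]([CH-:3][N+:7](=[CH2:8])C)C1CC1`, with a formal positive charge on N7 and a formal negative charge on C3. N7 carries a methyl group, is joined to C3 and is double-bonded to C8, a methylene end. C3 is a CH carbon bonded to C4, and C4 bears a cyclopropyl group and is double-bonded to C1, the other methylene end. On the right stands `C[N:7]1[CH:3]=[C:4](C2CC2)[CH2:1][CH2:8]1`, a neutral five-membered ring with one nitrogen. The ring runs N7, C3, C4, C1, C8 and back to N7. N7-C8 drops to a single bond. C4-C1 drops to a single bond. C3-C4 rises to a double bond. The geometries come from B3LYP-D3(BJ)/def2-SVP and stay the same at both levels; electronic energies in the gas phase are used throughout; by reaction energy is meant the difference between the reactant and the product, each at its lowest located minimum. For this step the calculation gives a reaction energy of -40.0 kcal/mol at B3LYP-D3(BJ)/def2-SVP and of -45.8 kcal/mol at ωB97M-V/def2-TZVP; the shift is -5.8 kcal/mol. For this class (124 counted steps), the shift has a median of -6.4 kcal/mol, eight of ten from -8.1 kcal/mol to -3.9 kcal/mol; this step, one of those counted, lies inside that span. With a further step of this class in hand, take 6.4 kcal/mol off the value at B3LYP-D3(BJ)/def2-SVP, and the result estimates its reaction energy at ωB97M-V/def2-TZVP, with a margin of 2.5 kcal/mol, as far as that span reaches from the median; the margin tells how well the one level can stand in for the other in this class, not how accurate either is. Applied to this step, the rule turns -40.0 kcal/mol into -46.4 kcal/mol (less 6.4 kcal/mol); the calculation at ωB97M-V/def2-TZVP has -45.8 kcal/mol, 0.6 kcal/mol away, inside the margin.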